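What can be read off before anything is computed? The five-membered ring `c1ccc([C:9]2=[CH:2]C[CH:8]=[CH:7]2)cc1` holds the double bonds C9-C2 and C8-C7, joined through C7-C9. C9 bears the phenyl group and stands next to C2. C2 and C8, the two ends of this diene, each carry a hydrogen and are linked through a methylene carbon. In `O=[N+]([O-])[C:6]#[C:4]C(F)(F)F` the triple bond C6-C4 has a nitro group on C6 and a trifluoromethyl group on C4.

What has to be known first is which end meets which. Each end of the diene can meet either alkyne carbon, and that gives two paths. The para path, `c1ccc([C:9]2=[CH:2]C[CH:8]=[CH:7]2)cc1.O=[N+]([O-])[C:6]#[C:4]C(F)(F)F>>O=[N+]([O-])[C:6]1=[C:4](C(F)(F)F)[C@@H:2]2C[C@H:8]1[CH:7]=[C:9]2c1ccccc1`, closes C8-C6 and C2-C4. The meta path, `c1ccc([C:9]2=[CH:2]C[CH:8]=[CH:7]2)cc1.O=[N+]([O-])[C:6]#[C:4]C(F)(F)F>>O=[N+]([O-])[C:6]1=[C:4](C(F)(F)F)[C@@H:8]2C[C@H:2]1[C:9](c1ccccc1)=[CH:7]2`, closes C8-C4 and C2-C6. Both share the rest of the drawn change: C7-C9 rises to a double bond, while C8-C7 and C9-C2 each drop to a single bond and C6-C4 drops from a triple to a double bond. In both, the reacting atoms form a ring of six atoms at the transition state.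

What could be said from the structures alone? The forecaster reasoned that the nitro group was by far the stronger acceptor and would leave C4 the carbon most starved of electrons. The forecaster thought that the phenyl group on C9 would raise the nucleophilicity of the neighbouring C2. The forecaster judged that C2 bonding to C4 would be the best electronic match. The forecaster argued that the meta transition state would be less well polarized. The forecaster expected that the para path would have the lower barrier.

Unless the sentence names something else, read every energy as electronic energy at ωB97M-V/def2-TZVP on geometries from B3LYP-D3(BJ)/def2-SVP in the gas phase and every barrier as measured from the separated molecules. As for the barriers, the blind forecast that the para path would have the lower barrier does not hold: the barrier in electronic energy above the separated molecules at ωB97M-V/def2-TZVP//B3LYP-D3(BJ)/def2-SVP in the gas phase on the para path, 2.2 kcal/mol, and that on the meta path, 1.7 kcal/mol, are about the same.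

How great is the distance between the two, exactly? The barrier in electronic energy above the separated molecules at ωB97M-V/def2-TZVP//B3LYP-D3(BJ)/def2-SVP in the gas phase of the meta path and that of the para path lie 0.5 kcal/mol apart, which counts as about the same. And does one path stand out? The meta path and the para path lie too close to name a winner.

The next question is whether the two transition states differ in shape. What has to be known is the length of each forming bond at the saddle point. C8-C6 at the para transition state, 2.57 Å, is longer than C2-C4, 2.18 Å. For the meta path, C8-C4 at the meta transition state, 2.33 Å, and C2-C6, 2.35 Å, are about the same.

A sceptic asks next what these lengths mean in terms of bonding, and that calls for bond orders. Here by bond order is meant the Wiberg bond order in the IAO basis, at B3LYP-D3(BJ)/def2-SVP. How far has each bond come? C2-C4 is further along than C8-C6 at the para transition state, while at the meta transition state, C8-C4 and C2-C6 are about equally far along.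

Is the balance between the two bonds the same on each path? The synchronicity at the meta transition state, 0.94, is larger than that at the para transition state, 0.61. And how much of the bond change has been made overall? The mean share of their change in bond order that the two forming bonds have made at the para transition state, 23%, and that at the meta transition state, 23%, are about the same. Where, then, do the saddle points stand along the way? The transition state is early in both paths.

What about the far end of each path, the products `O=[N+]([O-])C1=C(C(F)(F)F)[C@@H]2C[C@H]1C=C2c1ccccc1` and `O=[N+]([O-])C1=C(C(F)(F)F)[C@H]2C=C(c3ccccc3)[C@@H]1C2`? The reaction energy in electronic energy between the separate, relaxed molecules of the two sides at ωB97M-V/def2-TZVP//B3LYP-D3(BJ)/def2-SVP in the gas phase on the para path, -61.3 kcal/mol, and that on the meta path, -61.6 kcal/mol, are about the same.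

A last check concerns the method behind the geometries: what do the two barriers look like there? The barrier in electronic energy above the separated molecules at B3LYP-D3(BJ)/def2-SVP in the gas phase on the para path, -4.4 kcal/mol, and that on the meta path, -4.0 kcal/mol, are about the same.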